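I start at the reactant end of the path, where every bond stands as drawn. The reaction is `CCC[CH2:6][OH:4].COC(=O)C[N:1]=[CH2:3]>>CCC[CH:6]=[O:4].COC(=O)C[NH:1][CH3:3]`. As drawn, from left to right, this step is an uncatalysed transfer of two hydrogens from an alcohol to an imine.

I read the alcohol now. C6 carries the propyl chain, O4 and H6, and O4 carries H4. Then the imine. N1 is double-bonded to C3, a methylene end, and N1 also carries the methylene that leads to the ester group. The propyl chain and the ester group stay as drawn, and I set them aside.

Now I do the bookkeeping and commit to it. H6 leaves C6 and goes to C3. H4 leaves O4 and goes to N1. So two bonds form, H6-C3 and H4-N1. Two bonds break, H6-C6 and O4-H4. The alcohol gives up both hydrogens, and the imine takes both, one on each atom of its double bond. On the drawn structures, C6-O4 rises to a double bond and C3-N1 drops to a single bond. C6 and O4 end as a carbonyl group. C3 ends as a methyl group on N1, and N1 keeps H4.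

That is all I can read from the drawings, so I fix my terms. The setting, unless another is named: electronic energy, B3LYP-D3(BJ)/def2-SVP, the gas phase, with a barrier measured from the complex of the two partners. By bond order is meant the Wiberg bond order in the IAO basis.

The atoms to watch are H6, moving from C6 to C3, and H4, moving from O4 to N1. 2% into the stretch of the path in which the bonds change, the electronic energy at B3LYP-D3(BJ)/def2-SVP in the gas phase stands at 10.7 kcal/mol above the complex of the two partners; H6-C3 is 1.89 Å long (bond order 0.06), H4-N1 is 1.72 Å long (0.12), H6-C6 is 1.11 Å long (0.88), O4-H4 is 0.99 Å long (0.75).

I keep my eye on the same four bonds, H6-C3, H4-N1, H6-C6 and O4-H4. Where does the transition state lie? The transition state is reached at 48% of the stretch of the path in which the bonds change.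

How high is that saddle point? The climb comes out as a barrier of 27.7 kcal/mol above the complex of the two partners, in electronic energy at B3LYP-D3(BJ)/def2-SVP in the gas phase. Beside it I place a barrier of 34.8 kcal/mol above the complex of the two partners, in electronic energy at ωB97M-V/def2-TZVP//B3LYP-D3(BJ)/def2-SVP in the gas phase.

Is this transition state early, central or late? Early or late is judged here by the bond orders: on average the four forming and breaking bonds have come 47% of their way at the transition state (early under 40%, late over 60%), which makes it central; the place on the way, in per cent of the stretch, is a second measure. The path has a single stage.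

I go on toward the product side and look at H6-C3 and H4-N1 again, with H6-C6 and O4-H4 beside them. 76% into the stretch of the path in which the bonds change, the electronic energy at B3LYP-D3(BJ)/def2-SVP in the gas phase stands at 10.1 kcal/mol above the complex of the two partners; H6-C3 is 1.13 Å long (bond order 0.82), H4-N1 is 1.03 Å long (0.80), H6-C6 is 1.71 Å long (0.12), O4-H4 is 1.61 Å long (0.10). From the point at 76% of that stretch the energy has 17.9 kcal/mol yet to fall to the minimum at the product end of the path. The calculation finds a reaction energy of -7.8 kcal/mol between the minima at the two ends of the path, in electronic energy at B3LYP-D3(BJ)/def2-SVP in the gas phase.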